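In `C[CH2:2][CH2:3][NH:8][CH2:5]N>>N[CH-:5][NH+:8]=[CH2:3].C[CH3:2]` you have to make C2-H5 and break C5-H5 and C3-C2. What is called its class here: steps of two public data sets, computed anew, whose bonds form, break and change in order between the same elements and in the same pattern as this one's. What do you have on the reactant side? You have one neutral open-chain molecule, `C[CH2:2][CH2:3][NH:8][CH2:5]N`, with two nitrogens and four carbons. Start at N8, which carries one hydrogen and two carbon neighbours, C3 and C5. C3 is a methylene carbon, the start of a propyl group. C2 is the middle methylene of that propyl group, and a methyl group sits on its other end. C5 is a methylene carbon between two nitrogens, with N8 on one side and a terminal amino group on the other. H5 is one of the two hydrogens on C5.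

Which atom takes H5? C2 does. C5-H5 breaks, C2-H5 forms, and C3-C2 breaks in the same step. One molecule therefore comes apart into two. Is there a ring anywhere in this? The reactant has none, and neither product has one. At the saddle point, C2, H5, C5, N8 and C3, the reacting atoms, form a ring of five atoms.

What do you find on the product side? C2 carries its methyl group, its two own hydrogens and the former H5, and the small product is ethane, `CC`. The other product is `N[CH-:5][NH+:8]=[CH2:3]`, and what is new in it is C3-N8, which rises to a double bond. N8 bears a formal positive charge and keeps its hydrogen. C5 bears a formal negative charge, along with its amino group and one hydrogen.

The geometries come from B3LYP-D3(BJ)/def2-SVP; the barriers, electronic energies in the gas phase, count from the minimum at the reactant end of the path. At M06-2X/def2-TZVP this step's barrier is 86.9 kcal/mol, at ωB97M-V/def2-TZVP 87.4 kcal/mol: a move by +0.5 kcal/mol. The 48 steps of its class computed alike show +0.3 kcal/mol in the median for that change, eight of ten between -0.4 kcal/mol and +1.1 kcal/mol: this step lies inside that span. The class's median move, +0.3 kcal/mol, is small: what counts on a next step of this class computed alike is the allowance: the barrier at M06-2X/def2-TZVP with the median added came within 0.8 kcal/mol of the barrier at ωB97M-V/def2-TZVP in eight of ten or more of these steps. For this step too the sum came within the allowance: 87.2 kcal/mol, 0.2 kcal/mol from its barrier at ωB97M-V/def2-TZVP; with nothing added the two barriers lie 0.5 kcal/mol apart; this step is one of the 48 steps counted.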